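Student: Which bonds have to be made and broken in `N#Cc1cccc([C:3]#[N+:6][O-:5])c1.CO[C:1]#[CH:9]>>CO[c:1]1[o:5][n:6][c:3](-c2cccc(C#N)c2)[cH:9]1`?

Tutor: Two bonds have to be made, C3-C9 and O5-C1. The step drawn here, read from left to right, is a 1,3-dipolar cycloaddition of a nitrile oxide to an alkyne.

Start with the left side. One molecule, `N#Cc1cccc([C:3]#[N+:6][O-:5])c1`, is a benzene ring with two substituents in a meta relationship: a cyano group and a nitrile oxide group. In the nitrile oxide group, the chain runs from the ring carbon to C3, then to N6, then to O5. C3 and N6 share a triple bond, N6 bears a formal positive charge, and O5 bears a formal negative charge. The other molecule, `[CH:9]#[C:1]OC`, is methoxyacetylene, a terminal alkyne in which C1 and C9 share a triple bond. C1 carries the methoxy group, and C9 carries a hydrogen.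

The right side is a single neutral molecule, `CO[c:1]1[cH:9][c:3](-c2cccc(C#N)c2)[n:6][o:5]1`, an isoxazole. Its ring has five atoms, and the two new bonds close it. The orientation drawn joins O5 to the methoxy-bearing C1 and C3 to the hydrogen-bearing C9. As for the second half of the question, no connection between two atoms breaks anywhere in the drawing. N6 and O5 have shed their formal charges on this side. The triple bonds C3-N6 and C9-C1 of the left side appear here as ring bonds of the isoxazole.

In this class two molecules become one; the geometries, the harmonic frequencies and the energies all come from one level, B3LYP-D3(BJ)/def2-SVP in the gas phase; for both reaction energies the reactant side's energy is taken off the product side's: a difference between the separate, relaxed molecules of the two sides. The correction of this step is +4.7 kcal/mol: its reaction energy is -92.1 kcal/mol in electronic energy and -87.4 kcal/mol with zero-point energy. Zero-point energy is what vibrations hold even at absolute zero; one molecule made from two has more vibrations than the two had together. Over 22,029 computed steps of every class in which two molecules become one (up to 28 non-hydrogen atoms), the correction has a median of +4.5 kcal/mol, and four in five lie between +3.4 kcal/mol and +5.6 kcal/mol; a step of an unknown class can go by this: add 4.5 kcal/mol to its electronic reaction energy, give or take 1.1 kcal/mol. That margin comes from the classes counted, most of them cycloadditions, and holds less often outside them. Narrowed to this class (231 counted steps) the median correction is +4.7 kcal/mol and four in five fall between +3.9 kcal/mol and +5.1 kcal/mol; this step lies inside that range. Knowing the class sharpens the estimate: add 4.7 kcal/mol to the electronic reaction energy of a further step to reach the one with zero-point energy, margin 0.8 kcal/mol (how far that range reaches from its median); the margins told here describe the correction's spread, not the reaction energy's accuracy. Worked on this step, the rule by the count of molecules gives -87.6 kcal/mol; computed: -87.4 kcal/mol; 0.2 kcal/mol apart, inside the count's margin of 1.1 kcal/mol. The class's rule on this step: -92.1 kcal/mol plus 4.7 kcal/mol gives -87.4 kcal/mol, which is the computed value to the tenth; the nearer estimate is the class's.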